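`[CH:8]#[N+:6][O-:7].O=C1CCC[CH:4]=[C:5]1Cl`

In each of the four members the group that varies sits on C5, a carbon of a six-membered ring ketone. C5 is bonded directly to the ketone carbon and doubly bonded to C4. C4 carries one hydrogen and is joined to a chain of three methylene groups that leads back to the ketone carbon. The other reactant is the same throughout: the nitrile oxide `[CH:8]#[N+:6][O-:7]`, in which C8 bears one hydrogen and is triply bonded to N6, and N6 bears O7, with a formal plus on nitrogen and a formal minus on oxygen.

For the chloro member the change is drawn as `[CH:8]#[N+:6][O-:7].O=C1CCC[CH:4]=[C:5]1Cl>>O=C1CCC[C@@H:4]2[CH:8]=[N:6][O:7][C@:5]12Cl`. Two bonds form, C8-C4 and O7-C5, while C4-C5 drops to a single bond and C8-N6 drops from a triple to a double bond. The reacting atoms C8, N6, O7, C5 and C4 form a ring of five atoms at the transition state. In the product `O=C1CCC[C@@H:4]2[CH:8]=[N:6][O:7][C@:5]12Cl` the six-membered ring remains, and C5 is bonded to O7, C4, the ketone carbon and the chlorine atom. The varied group therefore stands on one of the two carbons that take up a new bond, at the place where O7 arrives. C4, where C8 arrives, keeps its hydrogen in every member.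

As drawn, the members fall into three kinds by the atom that joins the group to C5. The chloro and fluoro members carry a single halogen atom there. The methoxy member joins C5 through an oxygen atom that bears a methyl group. The methoxycarbonyl member joins C5 through the carbonyl carbon of that group, and this member alone places a second carbonyl group on the double bond.

From the structures alone a forecaster would look to what each group does to the double bond. The forecaster reasoned that the ketone would make the alkene the electron-poor component and that its empty orbital would decide the barrier. The forecaster reasoned that the ester group would be the strongest acceptor and would pull that orbital down the furthest, which would give the lowest barrier. The forecaster judged that fluorine would come next, with strong withdrawal through the sigma bonds and the smallest size of the set. The forecaster thought that chlorine would withdraw less and be larger, which would place it above fluorine. The forecaster expected that the methoxy group would donate into the double bond, raise the empty orbital and give the highest barrier.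

Unless something else is named, an energy here is an electronic energy at ωB97M-V/def2-TZVP on geometries from B3LYP-D3(BJ)/def2-SVP in the gas phase, and a barrier is counted from the separated molecules. For the barriers themselves, the blind forecast that the barriers would rise in the order the methoxycarbonyl member, the fluoro member, the chloro member and the methoxy member does not hold: in rising order of the barrier in electronic energy above the separated molecules at ωB97M-V/def2-TZVP//B3LYP-D3(BJ)/def2-SVP in the gas phase: the methoxy member, 12.2 kcal/mol; the methoxycarbonyl member, 13.4 kcal/mol; the fluoro member, 14.6 kcal/mol, and the chloro member, 14.7 kcal/mol, about the same. The four values span a range of 2.5 kcal/mol between the lowest and the highest value of the barrier in electronic energy above the separated molecules at ωB97M-V/def2-TZVP//B3LYP-D3(BJ)/def2-SVP in the gas phase in the series.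

What, then, changes from member to member along with the barrier? One quantity at a time can be asked about, beginning with the energy of the whole reaction. In rising order of the reaction energy in electronic energy between the separate, relaxed molecules of the two sides at ωB97M-V/def2-TZVP//B3LYP-D3(BJ)/def2-SVP in the gas phase: the fluoro member, -50.8 kcal/mol; the methoxy member, -49.2 kcal/mol; the chloro member, -45.0 kcal/mol, and the methoxycarbonyl member, -44.0 kcal/mol, about the same. Does the reaction energy go along with the barrier here? Among the four members, in two of the four pairs that differ in both, the lower barrier in electronic energy above the separated molecules at ωB97M-V/def2-TZVP//B3LYP-D3(BJ)/def2-SVP in the gas phase goes with the lower reaction energy between the separate, relaxed molecules of the two sides, in the other two with the higher: the two do not go one way together; in one further pair the barrier differs though the reaction energy does not.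

The geometry of the saddle point is the next thing to look at. The bond orders are of Wiberg's kind, in the IAO basis and the charges are IAO charges, at B3LYP-D3(BJ)/def2-SVP. The transition state is early in all four members. The new bond at the carbon end of the nitrile oxide comes first in this inspection of distances. In rising order of the length of C8-C4 at the transition state: the methoxycarbonyl member, 2.07 Å, and the chloro member, 2.09 Å, about the same; the fluoro member, 2.13 Å; the methoxy member, 2.20 Å. At the oxygen end, the optimised structures have O7-C5 at 2.53 Å at the transition state of the chloro member and O7-C5 at 2.50 Å at the transition state of the fluoro member. Beside these stand O7-C5 at 2.47 Å at the transition state of the methoxycarbonyl member and O7-C5 at 2.66 Å at the transition state of the methoxy member. The two new bonds can also be compared within each member. C8-C4 is further along than O7-C5 at the transition state of the chloro member, and C8-C4 is further along than O7-C5 at the transition state of the fluoro member. In the remaining pair, at the transition state of the methoxycarbonyl member, C8-C4 is further along than O7-C5, and at the transition state of the methoxy member, C8-C4 is further along than O7-C5.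

Charges remain, and the oxygen of the nitrile oxide is a place to begin. The computed values there are -0.29 e on O7 at the transition state of the chloro member and -0.30 e on O7 at the transition state of the fluoro member. Beside them stand -0.27 e on O7 at the transition state of the methoxycarbonyl member and -0.34 e on O7 at the transition state of the methoxy member. Then come the two carbons of the former double bond, each taken alone. In rising order of the charge on C4 at the transition state: the fluoro member, -0.16 e, and the methoxy member, -0.16 e, about the same; the chloro member, -0.13 e; the methoxycarbonyl member, -0.09 e. Does the charge on C4 go along with the barrier here? Among the four members, in two of the four pairs that differ in both, the lower barrier in electronic energy above the separated molecules at ωB97M-V/def2-TZVP//B3LYP-D3(BJ)/def2-SVP in the gas phase goes with the more negative charge on C4 at the transition state, in the other two with the less negative: the two do not go one way together; in one further pair the barrier differs though that charge does not. Now the charge on C5, the atom that bears the varied group. In rising order of the charge on C5 at the transition state: the methoxycarbonyl member, -0.10 e; the chloro member, -0.05 e; the methoxy member, 0.17 e; the fluoro member, 0.26 e. Does the charge on C5 go along with the barrier here? Among the four members, in three of the five pairs that differ in both, the lower barrier in electronic energy above the separated molecules at ωB97M-V/def2-TZVP//B3LYP-D3(BJ)/def2-SVP in the gas phase goes with the more negative charge on C5 at the transition state, in the other two with the more positive: the two do not go one way together.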